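Notes to self on the nitrone plus enal step, `C/[N+:3]([O-:7])=[CH:5]/c1ccc(Cl)cc1.C/[CH:1]=[CH:6]/C=O>>C[N:3]1[O:7][C@@H:1](C)[C@H:6](C=O)[C@H:5]1c1ccc(Cl)cc1`. Start with what is drawn. In `C/[N+:3]([O-:7])=[CH:5]/c1ccc(Cl)cc1`, N3 carries a methyl group and a formal positive charge, O7 carries the negative charge, and C5 bears the chlorophenyl ring. In `C/[CH:1]=[CH:6]/C=O`, C1 has the methyl group and C6 sits next to the aldehyde group. C5-C6 forms and O7-C1 forms, so an isoxazolidine ring closes, `C[C@@H:1]1[O:7][N:3](C)[C@H:5](c2ccc(Cl)cc2)[C@H:6]1C=O`. C6-C1 drops to a single bond, and C5-N3 drops to a single bond. At the transition state the reacting atoms make a ring of five atoms, endo, with the enal s-cis.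

Before any number, the blind reasoning. The forecaster reasoned that the dipole's delocalisation and the enal's conjugation are given up on the way to the saddle point, and it reasoned that the new sigma bonds repay only part of that cost. It thought that attraction between the aryl ring and the enal would take something off the climb. For the overall energy the forecaster argued that two pi bonds are traded for two sigma bonds, and it reasoned that one of them should be a rather weak carbon-oxygen bond.

Convention for these notes: energies are given in electronic energy at ωB97M-V/def2-TZVP//B3LYP-D3(BJ)/def2-SVP in the gas phase, unless something else is named, and a barrier is counted from the separated molecules. The saddle point comes with a barrier of 8.6 kcal/mol in electronic energy above the separated molecules at ωB97M-V/def2-TZVP//B3LYP-D3(BJ)/def2-SVP in the gas phase. On the height of the climb, the blind forecast of 15.5 kcal/mol for the barrier in electronic energy above the separated molecules at ωB97M-V/def2-TZVP//B3LYP-D3(BJ)/def2-SVP in the gas phase was 6.9 kcal/mol too high. The product side gives a -28.8 kcal/mol reaction energy in electronic energy between the separate, relaxed molecules of the two sides at ωB97M-V/def2-TZVP//B3LYP-D3(BJ)/def2-SVP in the gas phase. The blind forecast of -27.0 kcal/mol for the reaction energy in electronic energy between the separate, relaxed molecules of the two sides at ωB97M-V/def2-TZVP//B3LYP-D3(BJ)/def2-SVP in the gas phase was 1.8 kcal/mol too high, which counts as a hit.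

Now the same geometries at other levels: the barrier in electronic energy above the separated molecules in the gas phase, always with the saddle point and the minima on both sides as optimised at B3LYP-D3(BJ)/def2-SVP, comes to 4.5 kcal/mol at B3LYP-D3(BJ)/def2-SVP, 9.7 kcal/mol at M06-2X/def2-TZVP, 2.9 kcal/mol at PBE0-D3(BJ)/def2-SVP, 5.6 kcal/mol at ωB97X-D/def2-SVP and 8.6 kcal/mol at ωB97M-V/def2-TZVP. Against the geometry's own level, in electronic energy in the gas phase, the change from B3LYP-D3(BJ)/def2-SVP to M06-2X/def2-TZVP//B3LYP-D3(BJ)/def2-SVP raises the barrier, counted from the separated molecules, by 5.2 kcal/mol. The other way round, in electronic energy in the gas phase, the change from B3LYP-D3(BJ)/def2-SVP to PBE0-D3(BJ)/def2-SVP//B3LYP-D3(BJ)/def2-SVP lowers the barrier, counted from the separated molecules, by 1.6 kcal/mol.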